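`CC(=O)[N-:6]/[N+:8](C)=[N:2]/C.C/[CH:5]=[CH:4]/CC#N>>CC(=O)[N:6]1[N:8](C)[N:2](C)[C@@H:5](C)[C@@H:4]1CC#N`

`CC(=O)[N-:6]/[N+:8](C)=[N:2]/C.C/[CH:5]=[CH:4]/C>>CC(=O)[N:6]1[N:8](C)[N:2](C)[C@@H:5](C)[C@@H:4]1C`

Taken from left to right as drawn, the one reaction is a 1,3-dipolar cycloaddition of an azimine to an alkene and so is the other.

One swap separates the two: C4 carries a cyanomethyl group in the cyanomethyl member and a methyl group in the methyl member. On both sides of both reactions that group stands directly on C4, an atom whose bonds change. In the cyanomethyl member it is attached through its methylene carbon, and the cyano group stands on that methylene, one carbon removed from C4.

Left-hand side, both members: two separate molecules. One is the azimine, a chain of N2, N8 and N6 with methyl groups on N2 and N8 and an acetyl group on N6; N8 bears the formal plus charge and N6 the formal minus charge. The other is the alkene, with its double bond between C5 and C4 and a methyl group on C5.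

Right-hand side, both members: one molecule with no formal charges, built on a five-membered ring of N6, N8, N2, C5 and C4. Two bonds are new here, N2-C5 and N6-C4. N2-N8 drops to a single bond, and C5-C4 drops to a single bond.

Reaction energies are ranked with their signs, the more negative being the lower, and not ranked at 1.0 kcal/mol or less apart; the level B3LYP-D3(BJ)/def2-SVP and the gas phase are common to the four reaction energies; the same structures, optimised at B3LYP-D3(BJ)/def2-SVP, are used for both kinds of energy, and the harmonic frequencies come from that level; one definition serves both members: right-hand side less left-hand side, taken between the separate, relaxed molecules of the two sides; free energy is meant at 298.15 K, with each molecule as an ideal gas at 1 atm; both reactions join two molecules into one; the entropy lost with the free motion of two molecules enters only the free energy, with a plus sign.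

The cyanomethyl member's reaction energy in electronic energy amounts to -48.5 kcal/mol, the methyl member's to -45.5 kcal/mol, so that the cyanomethyl member lies 3.0 kcal/mol lower.

For the reaction energy in free energy the calculation returns -29.0 kcal/mol for the cyanomethyl member and -26.3 kcal/mol for the methyl member: the cyanomethyl member is lower in reaction energy by 2.7 kcal/mol.

On paper, the methyl member's reaction forwards and the cyanomethyl member's backwards add up to an exchange, whose energy is the methyl member's reaction energy less the cyanomethyl member's.

The step from electronic energy to free energy changes the reaction energy of the cyanomethyl member by +19.5 kcal/mol and that of the methyl member by +19.2 kcal/mol; the difference between the two changes by 0.3 kcal/mol, from +3.0 kcal/mol to +2.7 kcal/mol.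

For this class the count runs over 289 pairs, which draw on 214 reactions: a pair's difference changes by a median of 0.6 kcal/mol, against 19.2 kcal/mol for a reaction energy alone, both as sizes; in eight pairs out of ten the change is 1.0 kcal/mol or less; for the 224 pairs that can be ranked in electronic energy, the ranking in free energy is the same in 208, reversed in none and too close to call in 16; this pair was itself counted.

If the pair is a new one of this class, the difference in electronic energy serves as the estimate in free energy, to within 1.0 kcal/mol eight times out of ten; the lower member stays the lower in 208 of 224 pairs that can be ranked; single reaction energies are shifted at least twice as much, 19.2 kcal/mol against 0.6 kcal/mol in the median; the counts compare one setting with the other and give no verdict on the harmonic treatment.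

Held against that rule, this pair's difference changes by 0.3 kcal/mol, within the rule's 1.0 kcal/mol; the ranking is the same both times: the cyanomethyl member lies lower in electronic energy and in free energy.

How often such an estimate holds was counted on some computed cases of the class; for further cases it may hold less often.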